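`Cl[c:4]1o[cH:6][cH:3][cH:2]1.C[N:7]=[O:9]`

Six atoms make up the ring in which the bonds change: C4, C2, C3 and C6 from one molecule, N7 and O9 from the other. One of the two molecules is `Cl[c:4]1[cH:2][cH:3][cH:6]o1`, a furan with a chlorine atom on C4. A ring oxygen joins C4 to C6, and it therefore stands next to both of the carbon atoms that take up new bonds. C6 carries one hydrogen atom, and C2 and C3, which link C4 to C6 on the other side of the ring, carry one hydrogen atom each. The other molecule is `C[N:7]=[O:9]`, which has a methyl group on N7 and a terminal oxygen, O9, doubly bonded to that nitrogen.

At the chlorine-bearing carbon, C4-N7 forms; at the hydrogen-bearing carbon across the furan ring, C6-O9 forms. N7-O9 drops to a single bond. C4-C2 and C3-C6 each drop to a single bond, and C2-C3 rises to a double bond. None of the bonds as drawn breaks.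

The product is `C[N:7]1[O:9][C@@H:6]2[CH:3]=[CH:2][C@@:4]1(Cl)O2`, a bicyclic molecule in which C4 and C6 are the bridgeheads. Three links join them: the ring oxygen, the two-carbon link through C2 and C3, and the link through N7 and O9. The chlorine atom stays on C4, whose four neighbours are now chlorine, the ring oxygen, C2 and N7. The methyl group stays on N7, and the hydrogen atom stays on C6. The ring oxygen now belongs to two five-membered rings, one closed through C2 and C3, the other through N7 and O9.

A card of this reaction's class is counted over 54 reactions that we have computed ourselves, each with a path that joins its two ends; each is, as drawn, a hetero-Diels-Alder reaction of a diene with a heterodienophile; all of them are computed here along the path that takes the exo approach, form pairings other than those of a cyclopentadiene, a furan, butadiene or a 1-substituted open-chain diene with an aliphatic aldehyde, and have 7 to 10 non-hydrogen atoms in all. A barrier counts from the separated molecules; all energies are electronic, at ωB97M-V/def2-TZVP//B3LYP-D3(BJ)/def2-SVP in the gas phase. The card's median barrier is 22.3 kcal/mol, and eight of ten of its barriers lie between 19.9 kcal/mol and 29.4 kcal/mol. With each member left out in turn, the median of the others misses its barrier by 2.8 kcal/mol on the mean and comes within two kcal/mol for 52% of them. The card's estimate for this reaction, made without it, comes to 22.3 kcal/mol. Computed for this reaction itself, the barrier is 22.8 kcal/mol. Against the card's middle eight tenths this barrier lies inside the span. The estimate missed by 0.5 kcal/mol, too low; that is smaller than the card's mean error of 2.8 kcal/mol. At the saddle point, for C4-N7 the card's middle eight tenths run from 1.74 Å to 2.08 Å, the card's estimate is 1.95 Å, the calculated length 1.72 Å; for C6-O9 the card's middle eight tenths run from 2.00 Å to 2.30 Å, the card's estimate is 2.19 Å, the calculated length 2.18 Å. The saddle point is central, judged by how far the bond changes have come.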